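Take the step `Br[c:5]1[cH:7][cH:3]o[cH:4]1.CC1(C)CC(C)(C)[C:6]1=[S:1]>>CC1(C)CC(C)(C)[C:6]12[C@H:3]1O[C@H:4]([C:5](Br)=[CH:7]1)[S:1]2`. The ring oxygen of the furan sits between C3 and C4, the two carbons that take up the new bonds. C4 is joined to C5, which bears the bromine atom, while C3 is joined to C7, which bears a hydrogen atom. On the other partner, C6 of the thiocarbonyl group belongs to a four-membered ring and is flanked by two ring carbons, each with two methyl groups. As drawn, from left to right, this step is a hetero-Diels-Alder reaction of a diene with a thiocarbonyl compound. Two bonds form, C3-C6 and C4-S1. As drawn, C6-S1 drops to a single bond, C3-C7 and C5-C4 drop to single bonds, and C7-C5 rises to a double bond. In the drawn product, C3 and C4 stay linked through the ring oxygen, and C5 keeps its bromine atom.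

How high is the climb to the saddle point between these two ends, from which zero is that height counted, and how far does the number move with the level? In numbers, what follows is electronic energy at ωB97M-V/def2-TZVP on geometries from B3LYP-D3(BJ)/def2-SVP in the gas phase, with each barrier counted from the separated molecules, wherever nothing else is named. The step faces a 17.6 kcal/mol barrier in electronic energy above the separated molecules at ωB97M-V/def2-TZVP//B3LYP-D3(BJ)/def2-SVP in the gas phase. The two partners also form a complex at the reactant end of the path, and this minimum serves as a second starting point. The same saddle point then carries a 22.4 kcal/mol barrier in electronic energy above the complex of the two partners at ωB97M-V/def2-TZVP//B3LYP-D3(BJ)/def2-SVP in the gas phase. How far apart do the two starting points lie at the level of the geometries? There, counted from the complex of the two partners the barrier in electronic energy at B3LYP-D3(BJ)/def2-SVP in the gas phase is 6.6 kcal/mol higher than counted from the separated molecules. One caution: in a basis of this size each partner borrows the other's basis functions once the two are close, which lowers the complex and the transition state by a few kcal/mol against the separated molecules (basis-set superposition).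

The same geometries also serve other levels. Side by side, the barrier in electronic energy above the separated molecules in the gas phase, always with the saddle point and the minima on both sides as optimised at B3LYP-D3(BJ)/def2-SVP, comes to 14.3 kcal/mol at B3LYP-D3(BJ)/def2-SVP, 15.5 kcal/mol at M06-2X/6-31G(d), 10.9 kcal/mol at PBE0-D3(BJ)/def2-SVP, 17.9 kcal/mol at ωB97X-D/def2-SVP and 17.6 kcal/mol at ωB97M-V/def2-TZVP. Three comparisons with the level of the geometries remain. In the first, from B3LYP-D3(BJ)/def2-SVP to M06-2X/6-31G(d)//B3LYP-D3(BJ)/def2-SVP the barrier, counted from the separated molecules, rises by 1.2 kcal/mol; both barriers are in electronic energy in the gas phase. In the second, from B3LYP-D3(BJ)/def2-SVP to PBE0-D3(BJ)/def2-SVP//B3LYP-D3(BJ)/def2-SVP the barrier, counted from the separated molecules, falls by 3.4 kcal/mol; both barriers are in electronic energy in the gas phase. In the third, from B3LYP-D3(BJ)/def2-SVP to ωB97X-D/def2-SVP//B3LYP-D3(BJ)/def2-SVP the barrier, counted from the separated molecules, rises by 3.6 kcal/mol; both barriers are in electronic energy in the gas phase.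

Where does the step lead? The step has a 0.8 kcal/mol reaction energy in electronic energy between the minima at the two ends of the path at B3LYP-D3(BJ)/def2-SVP in the gas phase. The same step carries a -4.8 kcal/mol reaction energy in electronic energy between the minima at the two ends of the path at ωB97M-V/def2-TZVP//B3LYP-D3(BJ)/def2-SVP in the gas phase.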